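`F/[CH:9]=[CH:1]/[CH:2]=[CH2:6].C[C:8]1=[CH:4]CCC1=O`

Student: How close can one get to the transition state of this cycloaddition from the drawn structures alone, and how does the calculation compare?

Tutor: The forecaster thought at once of a ring closure in which both new bonds grow in a single transition state, though it reasoned that they need not grow at the same rate. The forecaster argued that the carbonyl group pulls electron density out of the ring double bond and that this pull should be felt above all at C4, the carbon remote from the carbonyl. C8 was thought to be the harder place to bond, since to the forecaster it carries the methyl group and would become a quaternary centre. The forecaster judged that fluorine should make C9 a somewhat weaker nucleophilic end than C6. It reasoned that the penalty at C8 should outweigh this, so C9-C4 was expected to be the tighter contact and C6-C8 the longer one. For the barrier, the forecaster reasoned that the methyl group should deactivate the enone and that the fluorinated diene should be only a middling donor, so it expected a value typical of a neutral cycloaddition. The forecaster pictured bond making as roughly midway and the partial double bonds as midway in length, so it guessed a central transition state.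

Now let us read the structures ourselves before any number. To fix the names, partner A is `[CH2:6]=[CH:2]/[CH:1]=[CH:9]/F`, which bears C1, C2, C6 and C9, and partner B is `C[C:8]1=[CH:4]CCC1=O`, which bears C4 and C8. The whole change is `F/[CH:9]=[CH:1]/[CH:2]=[CH2:6].C[C:8]1=[CH:4]CCC1=O>>C[C@@:8]12C(=O)CC[C@@H:4]1[C@@H:9](F)[CH:1]=[CH:2][CH2:6]2`. In partner A the fluorine stands on C9, and the chain runs from C9 through C1 and C2 to the methylene end C6. In partner B the double bond C8-C4 lies in a five-membered ring, with the methyl group and the carbonyl carbon both attached to C8. C6-C8 forms and C9-C4 forms. In the drawn product the double bond stands between C1 and C2, while C9-C1, C2-C6 and C8-C4 have dropped from double to single bonds. The reacting atoms form a ring of six atoms at the saddle point, in the exo arrangement, and the path runs in one stage.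

Geometry comes next. The optimised saddle point has C6-C8 measuring 2.37 Å at the transition state. For that contact, the forecast of 2.40 Å for C6-C8 came out 0.03 Å too long, which counts as a hit. The other new contact appears with C9-C4 measuring 2.13 Å. The forecast of 2.12 Å for C9-C4 came out 0.01 Å too short, which counts as a hit.

Then the height of the climb. A word on conventions: what follows is electronic energy at ωB97M-V/def2-TZVP on geometries from B3LYP-D3(BJ)/def2-SVP in the gas phase wherever nothing else is named, with each barrier counted from the separated molecules. The geometry level by itself yields a 15.8 kcal/mol barrier in electronic energy above the separated molecules at B3LYP-D3(BJ)/def2-SVP in the gas phase. The single-point energy leads to a 22.2 kcal/mol barrier in electronic energy above the separated molecules at ωB97M-V/def2-TZVP//B3LYP-D3(BJ)/def2-SVP in the gas phase. On this quantity, the blind forecast of 24.0 kcal/mol for the barrier in electronic energy above the separated molecules at ωB97M-V/def2-TZVP//B3LYP-D3(BJ)/def2-SVP in the gas phase came out 1.8 kcal/mol too high, which counts as a hit. On the far side of the saddle point the calculation finds a reaction energy in electronic energy between the separate, relaxed molecules of the two sides at ωB97M-V/def2-TZVP//B3LYP-D3(BJ)/def2-SVP in the gas phase that comes to -40.9 kcal/mol.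

What remains is how far along the saddle point lies. Here by bond order is meant the Wiberg bond order in the IAO basis, by charge the IAO charge, at B3LYP-D3(BJ)/def2-SVP. For the two new bonds, C6-C8 stands at 29% of its change in bond order at the transition state, and C9-C4 stands at 41% of its change in bond order. As one figure for the pair, the two forming bonds have made 35% of their change in bond order on average. As to where that places the saddle point, the blind forecast that the transition state would be central does not hold: the transition state is early.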